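Bonds to settle in `CO[C:3]1=[CH:10][C@@H:9]2[CH:5]=[C:4](c3ccccc3)[C@H:6]1[C:11](=O)[O:2]2>>O=[C:11]=[O:2].CO[c:3]1[cH:6][c:4](-c2ccccc2)[cH:5][cH:9][cH:10]1`: C6-C11 breaks and C9-O2 breaks, and no two atoms that stand apart on the left are joined on the right.

The step drawn here, read from left to right, is a retro-Diels-Alder loss of carbon dioxide from the bicyclic adduct of a 2-pyrone and an alkyne.

Left side, one molecule: a bicyclic skeleton with bridgeheads C6 and C9, linked by three bridges. One bridge is C3 and C10, joined by a double bond. Another is C4 and C5, again joined by a double bond. The third is the lactone bridge, C11 and O2, with a carbonyl oxygen on C11. Each bridgehead carries a hydrogen, and both are stereocentres as drawn. The methoxy group stands on C3 and the phenyl group on C4, with C6 the carbon between them.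

Right side, two molecules. The first is carbon dioxide, made of C11, its carbonyl oxygen and O2; O2-C11 rises to a double bond. The second is a biphenyl carrying a methoxy group, and its substituted benzene ring is the six-membered carbon ring of C3, C10, C9, C5, C4 and C6. Methoxy and phenyl are meta to each other on that ring. C3-C10 and C4-C5, drawn double on the left, are benzene ring bonds on the right, as are C6-C4, C6-C3, C5-C9 and C9-C10, drawn single on the left. C6 and C9 each end up bonded to three atoms in place of four, and the product side has no stereocentre.

In this class one molecule becomes two; the two reaction energies told here are taken between the separate, relaxed molecules of the two sides, as the product side's energy less the reactant side's; geometries, harmonic frequencies and energies are all computed at B3LYP-D3(BJ)/def2-SVP in the gas phase; 298.15 K, every species an ideal gas at 1 atm. In electronic energy the reaction energy is -44.0 kcal/mol, in free energy -57.5 kcal/mol: this step's correction comes to -13.5 kcal/mol. -12.2 kcal/mol is the entropy term by itself: splitting one molecule into two trades vibration for translation and rotation; beside the entropy term stands -1.3 kcal/mol of zero-point energy and thermal enthalpy. Whatever the class, over 8,144 computed steps in which one molecule becomes two, the largest with 24 non-hydrogen atoms, the median of the corrections is -15.1 kcal/mol and four in five fall between -17.1 kcal/mol and -13.3 kcal/mol; a step of an unknown class can go by this: take 15.1 kcal/mol off its electronic reaction energy, give or take 2.0 kcal/mol. The margin is too narrow for some kinds of splitting, though, which take off about 18 kcal/mol. Within the class, over 367 counted steps, the correction has its median at -13.5 kcal/mol; -14.4 kcal/mol to -12.9 kcal/mol holds four of five; the step told here stands inside that range. To estimate the reaction energy in free energy of a further step of this class, take 13.5 kcal/mol off its electronic reaction energy and allow 0.9 kcal/mol (how far that range reaches from its median); both margins are on the correction between the two kinds of energy, neither on the level's own error. On this step, by the count of molecules alone, -44.0 kcal/mol less 15.1 kcal/mol gives -59.1 kcal/mol, 1.6 kcal/mol from the computed -57.5 kcal/mol: inside the count's margin of 2.0 kcal/mol. With the class's median, -44.0 kcal/mol less 13.5 kcal/mol, the estimate for this step, -57.5 kcal/mol, meets the computed value to the tenth; here the class's rule comes nearer.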